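A: The step as drawn is `C1CC([C:6]2=[CH:4][C:1](=[O:10])[C:5](=[O:8])[O:3]2)C1>>C1CC([C:6]([CH:4]=[C:1]=[O:10])=[O:3])C1.[C-:5]#[O+:8]`. Two bonds have to break, O3-C5 and C5-C1, and no new bond forms between atoms that were apart. O3-C6 rises to a double bond, C1-C4 rises to a double bond, and C4-C6 drops to a single bond.

B: And the two carbonyl groups at the ring's other end?

A: O10-C1 is drawn double on both sides. C5-O8 is drawn double in the reactant and triple in the small product, which carries C5 and O8 away. The five-membered ring of the reactant is open in the product, and the four-membered ring on C6 is drawn the same on both sides.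

A: As drawn, from left to right, this step is a loss of carbon monoxide from a furan-2,3-dione to an alpha-oxoketene.

B: Where was the geometry found?

A: The saddle point and the minima on both sides were optimised at B3LYP-D3(BJ)/def2-SVP, in the gas phase. Every other level is a single point on those geometries.

B: Then two things are open. How high is the barrier, and how far does that number differ from level to level?

A: Unless something else is named, an energy here is an electronic energy at B3LYP-D3(BJ)/def2-SVP in the gas phase, and a barrier is counted from the reactant at its lowest located minimum.

B: Shifts come ahead of the barriers. What does going to B3LYP/def2-SVP do?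

A: Set against B3LYP-D3(BJ)/def2-SVP, B3LYP/def2-SVP//B3LYP-D3(BJ)/def2-SVP moves the barrier, counted from the reactant at its lowest located minimum, by 0.9 kcal/mol, which counts as about the same, both in electronic energy in the gas phase.

B: And M06-2X/6-31G(d)?

A: Set against B3LYP-D3(BJ)/def2-SVP, M06-2X/6-31G(d)//B3LYP-D3(BJ)/def2-SVP raises the barrier, counted from the reactant at its lowest located minimum, by 3.1 kcal/mol, both in electronic energy in the gas phase.

B: The same name with the other basis set, M06-2X/def2-TZVP?

A: Set against B3LYP-D3(BJ)/def2-SVP, M06-2X/def2-TZVP//B3LYP-D3(BJ)/def2-SVP raises the barrier, counted from the reactant at its lowest located minimum, by 1.3 kcal/mol, both in electronic energy in the gas phase.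

B: Then ωB97M-V/def2-TZVP?

A: Set against B3LYP-D3(BJ)/def2-SVP, ωB97M-V/def2-TZVP//B3LYP-D3(BJ)/def2-SVP moves the barrier, counted from the reactant at its lowest located minimum, by 0.4 kcal/mol, which counts as about the same, both in electronic energy in the gas phase.

B: Now the barriers themselves, in the same order.

A: With the saddle point and the minima on both sides kept as optimised at B3LYP-D3(BJ)/def2-SVP, the barrier in electronic energy above the reactant at its lowest located minimum in the gas phase comes to 29.8 kcal/mol at B3LYP-D3(BJ)/def2-SVP, 30.7 kcal/mol at B3LYP/def2-SVP, 32.8 kcal/mol at M06-2X/6-31G(d), 31.1 kcal/mol at M06-2X/def2-TZVP, 30.1 kcal/mol at ωB97M-V/def2-TZVP and 30.8 kcal/mol at ωB97X-D/6-311+G(d,p).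

B: What do the two sides of the reaction come to, level by level? Start from the geometry's own level.

A: Going from the furan-2,3-dione to the alpha-oxoketene and carbon monoxide, the calculation has a reaction energy of 21.6 kcal/mol in electronic energy between the separate, relaxed molecules of the two sides at B3LYP-D3(BJ)/def2-SVP in the gas phase.

B: And the other levels, in the same order?

A: The step carries a reaction energy of 19.3 kcal/mol in electronic energy between the separate, relaxed molecules of the two sides at B3LYP/def2-SVP//B3LYP-D3(BJ)/def2-SVP in the gas phase. Next stands a reaction energy of 20.3 kcal/mol in electronic energy between the separate, relaxed molecules of the two sides at M06-2X/6-31G(d)//B3LYP-D3(BJ)/def2-SVP in the gas phase.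

B: The two with the triple-zeta name?

A: For the step there is a reaction energy of 14.7 kcal/mol in electronic energy between the separate, relaxed molecules of the two sides at M06-2X/def2-TZVP//B3LYP-D3(BJ)/def2-SVP in the gas phase. Beside it stands a reaction energy of 14.7 kcal/mol in electronic energy between the separate, relaxed molecules of the two sides at ωB97M-V/def2-TZVP//B3LYP-D3(BJ)/def2-SVP in the gas phase.

B: And the last one?

A: The list closes with a reaction energy of 15.9 kcal/mol in electronic energy between the separate, relaxed molecules of the two sides at ωB97X-D/6-311+G(d,p)//B3LYP-D3(BJ)/def2-SVP in the gas phase.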